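`CC(C)[C:9](=O)[O:4]/[C:1](C)=[CH:2]\[C:5](C(F)(F)F)=[O:3]`

A methyl group sits on C1, a trifluoromethyl group on C5 and one hydrogen on C2, the carbon between them, in the reaction `CC(C)[C:9](=O)[O:4]/[C:1](C)=[CH:2]\[C:5](C(F)(F)F)=[O:3]>>CC(C)[C:9](=O)[O:3]/[C:5](C(F)(F)F)=[CH:2]\[C:1](C)=[O:4]`. As drawn, from left to right, this step is a 1,5-shift of an acyl group between the two oxygens of an enol ester of a 1,3-dicarbonyl compound. The reactant carries an isobutyryl group as its acyl part: C9 bears an isopropyl group and a doubly bonded oxygen, and its remaining bond runs to O4. O4 is joined to C1, the enol carbon that also bears the methyl group. C1 is double-bonded to C2, and C2 is singly bonded to C5, the carbonyl carbon of a trifluoromethyl ketone, whose carbonyl oxygen is O3. The chain O4, C1, C2, C5, O3 links the two oxygens, and as drawn O4 and C5 stand on the same side of the C2-C1 double bond. Two of the bonds that change are bonds to C9: O3-C9 forms and O4-C9 breaks. The acyl group passes from O4 to O3 with its isopropyl group and carbonyl oxygen intact. Along the chain, in the same step, O3-C5 drops to a single bond, C5-C2 rises to a double bond, C2-C1 drops to a single bond and C1-O4 rises to a double bond. The product `C[C:1](=[O:4])/[CH:2]=[C:5](\[O:3][C:9](=O)C(C)C)C(F)(F)F` is a new enol ester, with O3 as its ester oxygen on C5, and C1 is now the carbonyl carbon of a methyl ketone. As drawn, O3 and C1 stand on the same side of the new C5-C2 double bond. Both barriers are electronic energies in the gas phase, counted from the reactant at its lowest located minimum, on geometries from B3LYP-D3(BJ)/def2-SVP. The barrier of this step: 12.4 kcal/mol at B3LYP-D3(BJ)/def2-SVP; 12.3 kcal/mol at B3LYP-D3(BJ)/def2-TZVP; the move, -0.1 kcal/mol. Among the 208 steps of its class computed alike the median move is -0.1 kcal/mol; between -0.5 kcal/mol and +0.7 kcal/mol lie eight of ten: this step lies inside that span. The class's median move, -0.1 kcal/mol, is small: what counts on a next step of this class computed alike is the allowance: the barrier at B3LYP-D3(BJ)/def2-SVP with the median added came within 0.8 kcal/mol of the barrier at B3LYP-D3(BJ)/def2-TZVP in eight of ten or more of these steps. For this step too the sum came within the allowance: 12.3 kcal/mol, 0.0 kcal/mol from its barrier at B3LYP-D3(BJ)/def2-TZVP; without the median added the miss is 0.1 kcal/mol; this step is one of the 208 steps counted.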